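The forecaster could see the two drawn structures, the list of bonds that change, and the method to be used; it could see no energy, no length and no bond order. The reactant is `[CH3:7][CH2:3][CH:6]=[O:5]`, the product `[CH3:3][CH2:7][O+:5]=[CH-:6]`. Read off the drawings, the formyl carbon C6 is bonded to C3 in the reactant and to oxygen alone in the product. Four bonds are redrawn. C3-C6 breaks, C7-O5 forms, C7-H7 breaks and C3-H7 forms. The ethyl chain is thus released at one end by carbon and taken up at the other end by oxygen, while a hydrogen moves between the two neighbouring chain carbons. The product carries a formal positive charge on O5 and a formal negative charge on C6. The reacting atoms form a ring of five atoms at the transition state.

From these drawings the forecaster reasoned that the product, with its two formal charges and nothing to support them, should lie high above the aldehyde. It reasoned that so demanding a step would place its transition state close to the product in geometry. The forecaster judged that the migrating hydrogen was a plain alkyl hydrogen, and that the carbon receiving it would have no electronic preference for the change. It thought that the oxygen would have to attack a saturated carbon while the neighbouring carbon-carbon bond was still cleaving. The forecaster argued that a carbon-carbon and a carbon-hydrogen bond would be given up at once, with scant new bonding in return. The barrier was therefore expected near or somewhat above the energy of the product. The forecaster inferred that the new bond to hydrogen should already be fairly short, and that the old one should be clearly stretched.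

The geometry comes before the energy. The calculation gives C3-C6 at 1.51 Å at the reactant end of the path and C7-H7 at 1.10 Å. At the saddle point it finds C3-H7 at 1.26 Å and C7-O5 at 2.18 Å and C3-C6 at 2.30 Å and C7-H7 at 1.48 Å at the transition state, with a single imaginary frequency of 1172i cm-1. In that mode, C7-H7 makes up 62% of the stretching of the four forming and breaking bonds in the imaginary mode, and C3-H7 makes up 28% of the stretching of the four forming and breaking bonds in the imaginary mode. The question of how far each bond has changed needs a definition: bond orders are Wiberg bond orders in the IAO basis and charges are IAO charges, at B3LYP-D3(BJ)/def2-SVP. On that scale the calculation finds that C3-C6 stands at 72% of its change in bond order at the transition state, while C7-O5 stands at 32% of its change in bond order. For the two bonds to hydrogen, C7-H7 stands at 65% of its change in bond order and C3-H7 stands at 58% of its change in bond order. On average the four forming and breaking bonds stand at 57% of their change in bond order. As for the course of the rearrangement, the path runs in one stage, and along the path C7-O5 lags behind C3-C6. The formyl carbon can be followed through its charge: the calculation gives a charge of 0.27 e on C6 at the reactant end of the path and a charge of -0.06 e on C6 at the transition state.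

Now the energies, for which a convention is needed: energies are given in electronic energy at ωB97M-V/def2-TZVP//B3LYP-D3(BJ)/def2-SVP in the gas phase, unless something else is named, and a barrier is counted from the minimum at the reactant end of the path. The calculation gives a reaction energy of 65.7 kcal/mol in electronic energy between the minima at the two ends of the path at ωB97M-V/def2-TZVP//B3LYP-D3(BJ)/def2-SVP in the gas phase. For the climb to the saddle point it gives a 117.8 kcal/mol barrier in electronic energy above the minimum at the reactant end of the path at ωB97M-V/def2-TZVP//B3LYP-D3(BJ)/def2-SVP in the gas phase.

The guesses can be taken one at a time. On the height: the blind forecast of 95.0 kcal/mol for the barrier in electronic energy above the minimum at the reactant end of the path at ωB97M-V/def2-TZVP//B3LYP-D3(BJ)/def2-SVP in the gas phase came out 22.8 kcal/mol too low. On the place of the saddle point along the path: the blind forecast that the transition state would be late does not hold: the transition state is central. On the new bond to hydrogen: the blind forecast of 1.30 Å for C3-H7 at the transition state came out 0.04 Å too long, which counts as a hit. On the old bond to hydrogen: the forecast of 1.45 Å for C7-H7 came out 0.03 Å too short, which counts as a hit.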